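`C[S@@+:6]([CH2-:5])[CH2:3][CH2:9]c1ccc(Br)cc1`

Start with what you can read off the drawing: sulfur S6 carries a formal positive charge, the methylene carbon C5 bonded to it carries a formal negative charge, and C9, at the far end of the chain from S6, bears a para-bromophenyl ring. Written out with labels on the reacting atoms, the step is `C[S@@+:6]([CH2-:5])[CH2:3][CH2:9]c1ccc(Br)cc1>>C[S:6][CH3:5].Brc1ccc([CH:9]=[CH2:3])cc1`. As drawn, from left to right, this step is an alpha',beta elimination of a free sulfonium ylide over five centres, the ylide carbon taking the beta hydrogen, giving an alkene and a sulfide. What is the molecule on the left? It is a sulfonium ylide, neutral overall, in which a two-carbon chain, C3 and C9, links S6 to the aryl ring. What stands on the right? Two neutral molecules: dimethyl sulfide, which holds S6 and C5, and para-bromostyrene, which holds C3, C9 and the ring. Which bond is new? H9-C5 forms, and C5 becomes a methyl group on S6. Which bonds are gone? H9-C9 breaks at one end of the chain, and C3-S6 breaks at the other. C9-C3 rises to a double bond, and these two carbons make up the vinyl group of the styrene. What becomes of the two formal charges? S6 and C5 carry none on the product side. And the configuration at sulfur? S6 is drawn as a stereocentre in the ylide, and the sulfur of dimethyl sulfide is no stereocentre. The two reaction energies told here are taken between the separate, relaxed molecules of the two sides, as the product side's energy less the reactant side's; a single level serves throughout, B3LYP-D3(BJ)/def2-SVP in the gas phase, for geometries and harmonic frequencies too; the class is one in which one molecule becomes two; 298.15 K, every species an ideal gas at 1 atm. This step's reaction energy: -32.7 kcal/mol in electronic energy, -45.7 kcal/mol in free energy; the correction is -13.0 kcal/mol. The entropy term alone comes to -12.1 kcal/mol: two molecules move and turn freely where one did, and what was vibration is now free motion; beside the entropy term stands -0.9 kcal/mol of zero-point energy and thermal enthalpy. Whatever the class, over 8,144 computed steps in which one molecule becomes two, the largest with 24 non-hydrogen atoms, the corrections have their median at -15.1 kcal/mol; -17.1 kcal/mol to -13.3 kcal/mol holds four in five; where no class is known, take 15.1 kcal/mol off the electronic reaction energy and keep a margin of 2.0 kcal/mol. That margin comes from the steps counted, most of which lose a small molecule, and does not hold for every class: many steps that split a molecule take off about 18 kcal/mol. Among 50 counted steps of this class the median correction is -12.9 kcal/mol; -13.6 kcal/mol to -11.8 kcal/mol holds four in five; the step told here stands inside that range. On a further step of the class the estimate of the reaction energy in free energy is its electronic reaction energy less 12.9 kcal/mol, give or take 1.1 kcal/mol, as far as that range reaches from the median; it is the correction's spread that the margin measures: how accurate the reaction energy is at this level is another matter. For this step the coarser estimate is -47.8 kcal/mol, the computed value -45.7 kcal/mol: 2.1 kcal/mol away, outside the coarser rule's margin of 2.0 kcal/mol. Worked with the class's median, -32.7 kcal/mol less 12.9 kcal/mol comes to -45.6 kcal/mol, 0.1 kcal/mol from the computed -45.7 kcal/mol, inside the class's margin of 1.1 kcal/mol; on this step the class's rule is the closer of the two.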